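Where along its path does the saddle point of this step lie, and does the step go with its class?

Good question, and we can take it from the structures. Let us begin at the reactant end of the path, before any bond has started to change. The reaction as drawn is `CCO[C:2](=[O:3])[C@H:7](C)[Si:9](C)(C)C>>CCO/[C:2]([O:3][Si:9](C)(C)C)=[CH:7]/C`. As drawn, from left to right, this step is a 1,3-shift of a silyl group from carbon to oxygen.

Look at the left-hand molecule. It is an ethyl ester: C2 is the carbonyl carbon, double-bonded to O3 and single-bonded to the ethoxy oxygen and to C7. C7 is the carbon next to the carbonyl group, and it carries four different groups: C2, one hydrogen, one methyl group and Si9. It is drawn as a stereocentre. Si9 carries three methyl groups and C7: this is a trimethylsilyl group.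

Now the right-hand molecule. The trimethylsilyl group stands on O3, and C7 has no bond to Si9. C2 still carries the ethoxy group, now with O3 as a second oxygen on the same carbon, and C2 and C7 are joined by a double bond. C7 keeps its hydrogen and its methyl group, and it is a stereocentre no longer. The ethyl group, the three methyl groups on silicon and the methyl group on C7 stand the same on both sides.

Reading the two sides against each other gives the changes. One bond forms: Si9-O3 is the new bond. One bond breaks: Si9-C7 is lost. Two bonds change order in the same step: C7-C2 rises to a double bond and C2-O3 drops to a single bond. The silicon atom moves along the chain C7, C2, O3 from one end to the other, and C2 in the middle keeps all its neighbours, with the ethoxy oxygen on it throughout.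

The question about the saddle point is then a question about these bonds: at that point on the path, how far has Si9-O3 come, how far has Si9-C7 gone, and where does this step stand among the others of its class? Following the path from the saddle point down to both ends gives the answer.

Counted from the minimum at the reactant end of the path, the energies are electronic, at B3LYP-D3(BJ)/def2-SVP in the gas phase; how far a bond has come is measured by the share made of its change in Wiberg bond order from end to end of the path. The step has a barrier of 42.9 kcal/mol and a reaction energy of +5.9 kcal/mol. At the saddle point Si9-O3 measures 1.96 Å (bond order 0.41) and Si9-C7 measures 2.38 Å (bond order 0.33). The 56 steps of its class, computed alike, have a median of 54% for how far the two forming and breaking bonds have come at the saddle point, and eight of ten lie between 52% and 55%; here it is 57% on the mean: this step lies over the upper end of that span. These steps split at their median reaction energy, -7.7 kcal/mol: the more downhill half has its saddle points at a median of 54%, the other half at 54%: within a point of each other: in this class the two halves do not part; this step is of the less downhill half. Beside two other classes computed alike, from the most downhill on, each with its median reaction energy and the median of how far the bonds have come at its saddle points: 57 steps of the kind a 1,3-dipolar cycloaddition of an azomethine imine to an alkyne: -58.7 kcal/mol, 24%; this step's own class, 56 steps: -7.7 kcal/mol, 54%; 382 steps of the kind a cheletropic loss of carbon monoxide from a cyclic ketone to a diene: +28.9 kcal/mol, 58%. A next step of this step's class has 2 points to allow for around the class's median: eight of ten or more of its steps keep within that.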